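Let us put the reaction on the board and read it from left to right: `c1ccc([N+:9](=[CH2:7])[O-:2])cc1.C/[CH:1]=[CH:5]\C=O>>C[C@@H:1]1[CH2:7][N:9](c2ccccc2)[O:2][C@@H:5]1C=O`. The forecaster's first thought on seeing these structures was that both new bonds should form together in a single step. As drawn, from left to right, this step is a 1,3-dipolar cycloaddition of a nitrone to an alkene. Partner A is `[CH2:7]=[N+:9]([O-:2])c1ccccc1`, which bears O2, C7 and N9, and partner B is `C/[CH:1]=[CH:5]\C=O`, which bears C1 and C5.

Now the drawing itself. C7 is the methylene end of partner A, doubly bonded to N9, and N9 carries the phenyl group and O2 with its negative charge. In partner B the double bond C1-C5 has a methyl group on C1 and a formyl group on C5. C7 joins C1 and O2 joins C5, so a five-membered ring closes through N9. C7-N9 drops to a single bond, and so does C1-C5.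

The forecaster reasoned that the aldehyde group on C5 would pull electron density out of the alkene. That should leave C1 as the electrophilic end. The forecaster mistakenly thought the nitrogen lone pair and the negative oxygen would feed C7 and make it the nucleophilic end; N9 as drawn has no lone pair, and the nucleophilic end of a nitrone is the oxygen. On the forecaster's premise, charge passing from partner A to partner B should run mainly through the carbon-carbon contact. The forecaster concluded that C7-C1 should be the tighter contact at the transition state and that O2-C5 should stay wider. The forecaster judged that the methyl group on C1 would add some cost at that contact, and it thought that the bare C7 would keep the cost in check. The forecaster inferred a height for the barrier from this, counted from a complex of the two partners. The forecaster pictured a central transition state, neither early nor late.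

Now we go to the calculation and walk up to the saddle point. The reacting atoms form a ring of five atoms there, in an exo arrangement with the aldehyde carbonyl group s-cis to the reacting double bond C1-C5, and the structure has a single imaginary frequency of 376i cm-1. The path has a single stage. Of the stretching of the two forming bonds in the imaginary mode, C7-C1 makes up 88%.

Take the carbon-carbon contact on the board: the optimised structure has C7-C1 measuring 2.05 Å at the transition state. The forecast of 2.15 Å for C7-C1 proved 0.10 Å too long, which counts as a hit. We move across the ring to the oxygen end, where the same structure shows O2-C5 measuring 2.37 Å. The forecast of 2.30 Å for O2-C5 proved 0.07 Å too short, which counts as a hit. To have a scale beside these distances, we write down the finished ring, with C7-C1 measuring 1.54 Å at the product end of the path and O2-C5 measuring 1.44 Å.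

How far have the bonds come at the saddle point? By bond order is meant the Wiberg bond order in the IAO basis, by charge the IAO charge, at B3LYP-D3(BJ)/def2-SVP. The two new contacts carry a bond order of 0.45 for C7-C1 at the transition state and a bond order of 0.23 for O2-C5. Among the bonds that the partners bring with them we read a bond order of 1.30 for C7-N9, a bond order of 1.43 for C1-C5 and a bond order of 1.27 for N9-O2. C7-C1 stands at 46% of its change in bond order, and O2-C5 stands at 24% of its change in bond order. On average the two forming bonds stand at 35% of their change in bond order, and the structure carries a synchronicity of 0.68 at the transition state. The blind forecast that the transition state would be central does not hold: this is an early transition state.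

What passes between the partners at this point? Partner A has given up 0.06 e of charge at the transition state, and partner B has taken up 0.06 e of charge at the transition state. We add the frontier orbitals to the board. The gap from the HOMO of partner B to the LUMO of partner A at B3LYP-D3(BJ)/def2-SVP, 5.3 eV, is larger than the gap from the HOMO of partner A to the LUMO of partner B at B3LYP-D3(BJ)/def2-SVP, 4.3 eV.

That leaves the energies. The level is ωB97X-D/def2-TZVP//B3LYP-D3(BJ)/def2-SVP in the gas phase, the energies are given in electronic energy and a barrier is counted from the complex of the two partners, unless something else is named. The closed ring comes with a reaction energy of -27.1 kcal/mol at ωB97X-D/def2-TZVP//B3LYP-D3(BJ)/def2-SVP in the gas phase, in electronic energy, between the minima at the two ends of the path. Next come the continuum media. Going from the gas phase to a conductor-like polarizable continuum model of acetonitrile at B3LYP-D3(BJ)/def2-SVP, in electronic energy, raises the barrier, counted from the separated molecules, by 1.7 kcal/mol. Going from the gas phase to a conductor-like polarizable continuum model of toluene at B3LYP-D3(BJ)/def2-SVP, in electronic energy, moves the barrier, counted from the separated molecules, by 0.9 kcal/mol: the two values count as about the same. Last we lay the levels side by side. On the geometries optimised at B3LYP-D3(BJ)/def2-SVP, the saddle point's and those of the minima on both sides, the barrier in electronic energy above the complex of the two partners in the gas phase comes to 10.3 kcal/mol at B3LYP-D3(BJ)/def2-SVP, 12.3 kcal/mol at B3LYP-D3(BJ)/def2-TZVP, 12.8 kcal/mol at M06-2X/6-31G(d), 12.3 kcal/mol at ωB97X-D/def2-SVP and 14.5 kcal/mol at ωB97X-D/def2-TZVP. The blind forecast of 15.5 kcal/mol for the barrier in electronic energy above the complex of the two partners at ωB97X-D/def2-TZVP//B3LYP-D3(BJ)/def2-SVP in the gas phase proved 1.0 kcal/mol too high, which counts as a hit.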